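What bonds change in the step `O=[c:1]1[o:8][c:5](-c2cccc(-c3ncco3)c2)[n:6][s:4]1>>O=[C:1]=[O:8].c1cc(-c2ncco2)cc([C:5]#[N+:6][S-:4])c1`, and how high is its barrier?

Two bonds have to break, C5-O8 and S4-C1, and two further changes lie in bond order, at C1-O8 and C5-N6. As drawn, from left to right, this step is a loss of carbon dioxide from a 1,3,4-oxathiazol-2-one to a nitrile sulfide.

The reactant holds a five-membered ring of C1, O8, C5, N6 and S4. C1 is the carbonyl carbon of that ring: it bears an exocyclic oxygen and is bonded to O8 and S4. C5 is bonded to O8 and N6, and its third neighbour is a benzene ring. That benzene ring carries a second substituent in the meta position, an oxazole ring joined through the carbon that stands between its nitrogen and its oxygen. N6 is bonded to C5 by a double bond as drawn and to S4 by a single bond. None of the bonds of the benzene ring or the oxazole ring stands among the changes.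

Breaking C5-O8 and S4-C1 opens the five-membered ring at two places and splits it into two molecules. C1 departs with O8 and its exocyclic oxygen as carbon dioxide, in which C1-O8 rises to a double bond. The second product keeps the benzene ring on C5. There C5-N6 rises to a triple bond, N6 bears a formal positive charge, and S4, now terminal, bears a formal negative charge.

Electronic energies in the gas phase, barriers from the reactant at its lowest located minimum; both levels on geometries from B3LYP-D3(BJ)/def2-SVP. -0.6 kcal/mol: by so much this step's barrier moves from B3LYP-D3(BJ)/def2-SVP, 34.2 kcal/mol, to B3LYP-D3(BJ)/def2-TZVP, 33.6 kcal/mol. Its class, 97 steps computed alike, has a median of -0.6 kcal/mol for that change, with eight of ten from -0.8 kcal/mol to -0.3 kcal/mol: this step lies inside that span. A next step of this class computed alike: its barrier at B3LYP-D3(BJ)/def2-SVP plus the class's median, give or take 0.3 kcal/mol, is what to expect at B3LYP-D3(BJ)/def2-TZVP: it held in eight of ten or more of these steps. On this step itself 34.2 kcal/mol with the median added gives 33.6 kcal/mol, 0.0 kcal/mol from the 33.6 kcal/mol at B3LYP-D3(BJ)/def2-TZVP: within that allowance. With the geometries unchanged, a better level, ωB97M-V/def2-TZVP, gives this step a barrier of 41.9 kcal/mol.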